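I begin with the bonds of `C[C@H:8]1[CH2:6][C:9](c2ccc([N+](=O)[O-])cc2)=[N:7]1>>C/[CH:8]=[N:7]/[C:9](c1ccc([N+](=O)[O-])cc1)=[CH2:6]`. C6-C8 has to break. That is the one bond that goes. C6-C9 rises to a double bond. N7-C8 rises to a double bond. C9-N7 drops to a single bond. So three bonds change their order and one is lost.

I check the atoms against the drawing. C8 carries the methyl group and its hydrogen, and it is bonded to C6 and N7. C9 carries the nitrophenyl group, and it is bonded to C6 and N7. C6 is the methylene between them. The reactant holds a four-membered ring. In the product that ring is gone, and the six-membered ring of the nitrophenyl group stands as drawn. The chain there runs C8, N7, C9, C6, with a double bond at each end. The nitro group is the same on both sides.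

The step drawn here, read from left to right, is a four-electron ring opening of a 1-azetine.

That settles the drawing. Three things stay open for me: how the path is built, where the transition state lies, and how high the barrier is. I take them in that order.

How is the path built? The path has a single stage.

I will watch C6-C8. It is the one bond that breaks, and I hold to it all the way. I fix my terms now: what follows is electronic energy at B3LYP-D3(BJ)/def2-SVP in the gas phase wherever nothing else is named, with each barrier counted from the minimum at the reactant end of the path. For the bonds, the bond orders are of Wiberg's kind, in the IAO basis.

I look at C6 and C8 now. At 24% of the stretch of the path in which the bonds change the electronic energy at B3LYP-D3(BJ)/def2-SVP in the gas phase is 28.0 kcal/mol above the minimum at the reactant end of the path, with C6-C8 at 1.98 Å (bond order 0.77).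

Where does the transition state lie? The transition state lies at 39% of the stretch of the path in which the bonds change. Judged by how far the bond changes have come, the transition state is central.

How high is the barrier? The calculation gives a 31.8 kcal/mol barrier in electronic energy above the minimum at the reactant end of the path at B3LYP-D3(BJ)/def2-SVP in the gas phase. Beside that comes a 34.6 kcal/mol barrier in electronic energy above the minimum at the reactant end of the path at ωB97M-V/def2-TZVP//B3LYP-D3(BJ)/def2-SVP in the gas phase.

At what point of the stretch is C6-C8 midway through its change? C6-C8 reaches half of its change at 42% of the stretch of the path in which the bonds change.

I go on with C6 and C8. At 50% of the stretch of the path in which the bonds change the electronic energy at B3LYP-D3(BJ)/def2-SVP in the gas phase is 29.6 kcal/mol above the minimum at the reactant end of the path, with C6-C8 at 2.21 Å (bond order 0.39).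

At 50% of that stretch the path is not yet at its end: the energy there lies 35.0 kcal/mol above the minimum at the product end of the path. The calculation finds a reaction energy of -5.4 kcal/mol in electronic energy between the minima at the two ends of the path at B3LYP-D3(BJ)/def2-SVP in the gas phase.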